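Exam question: for the step `c1(cc(Cl)c2c(N([C:3]([O:2][C:9]([CH3:1])(C)C)=[O:6])[C@@H](C(O)=O)C[C@@H]2C(=O)OCc2ccccc2)c1)Cl>>[C:9](=[CH2:1])(C)C.O=C(OCc1ccccc1)[C@@H]1c2c(N([C:3](=[O:2])[OH:6])[C@H](C1)C(=O)O)cc(cc2Cl)Cl`, which bonds change, what does the transition state look like, and what is the barrier?

C9 carries three methyl groups, one of which is C1, and the oxygen O2. H1 is one of the hydrogens on C1. O2 joins C9 to the carbonyl carbon C3, and C3 carries the carbonyl oxygen O6 and the ring nitrogen. The nitrogen belongs to a six-membered ring fused to a benzene ring with two chlorine atoms. In that six-membered ring, the carboxylic acid group stands on the carbon next to the nitrogen, and the benzyl ester group stands on the carbon attached to the benzene ring.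

As drawn, the step is a loss of isobutene from a tert-butyl carbamate.

Comparing the two sides of the drawing, one bond forms and two break: O6-H1 forms, while C9-O2 and C1-H1 break. H1 sits on C1 in the reactant and on O6 in the product. C3-O6 falls to a single bond, O2-C3 rises to a double bond, and C9-C1 rises to a double bond. One product holds C9 and C1; the other holds C3, O2 and O6.

Three questions are open. What length does C9-O2 have at the transition state? Where does H1 stand between C1 and O6? How much double-bond character do O2-C3 and C9-C1 carry there?

Two lengths describe the bonds that break: a C9-O2 distance of 1.47 Å in the path's first minimum and a C1-H1 distance of 1.09 Å at the start of the path. The saddle point shows 1.40 Å for O6-H1 and 2.20 Å for C9-O2 and 1.25 Å for C1-H1. The bond that forms has an O6-H1 separation of 0.98 Å at the path's product end.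

For the state of each bond, the Wiberg bond orders were taken from GFN2-xTB. The two breaking bonds carry a bond order of 0.19 for C9-O2 at the saddle and a bond order of 0.54 for C1-H1, and the forming bond carries a bond order of 0.27 for O6-H1. On the carbonyl carbon, the two carbon-oxygen bonds show a bond order of 1.35 for C3-O6 and a bond order of 1.46 for O2-C3. The bond between the two carbons of the alkene shows a bond order of 1.36 for C9-C1.

What remains is the energy of the step. For the energies, the zero is the minimum on the reactant side, in gas-phase electronic energy. The energies and geometries are those of a neural network potential named OrbMol v2. The potential approximates ωB97M-V with def2-TZVPD. A small network trained on similar steps at the potential's target DFT level corrected the electronic energies. This step has a 40.6 kcal/mol barrier. Its balance is a 10.0 kcal/mol reaction energy, from start to end of the path, the products lying together as one complex. One starting conformer underlies the barrier. Zero-point energy is not part of the electronic energies, while a hydrogen moves in this step.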